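I start from the drawing: `Cc1cc(C=O)c[c:5]([N:3]=[N+:8]=[N-:1])[n:2]1>>Cc1cc(C=O)c[c:5]2[n:3][n:8][n:1][n:2]12`. The ring in the reactant has six atoms, one of them nitrogen. The azide chain sits on C5 and runs N3, N8, N1. N2 is the ring nitrogen right beside C5. A methyl group stands on the other ring carbon beside N2. An aldehyde group stands on the ring carbon opposite N2. The chain is drawn with a plus charge on N8 and a minus charge on N1, and the product is drawn with no formal charges.

As drawn, from left to right, this step is an azide-tetrazole ring closure.

What has to change? One bond forms: N2-N1. Nothing breaks in the drawing. The atoms C5, N3, N8, N1 and N2 then make a new ring fused to the old one. I hold three things open. How far has N2-N1 come at the transition state? What are C5-N3 and N8-N1 doing there? How high is the climb?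

Now the transition state. How long is the forming bond? The optimised structure has N2-N1 at 2.00 Å at the transition state, against N2-N1 at 1.35 Å at the product end of the path.

Next, how far has each bond moved? Charges are IAO charges and bond orders are Wiberg bond orders in the IAO basis, at B3LYP-D3(BJ)/def2-SVP. The saddle point carries an N2-N1 bond order of 0.43 at the transition state, with a C5-N3 bond order of 1.18 and an N8-N1 bond order of 2.11. N2-N1 stands at 35% of its change in bond order. Where does that put the saddle point on the path? This is an early transition state. And the shape of the path? The path runs in one stage.

What do the two joining atoms carry? For the ring nitrogen I find N2 with a charge of -0.32 e at the reactant end of the path and N2 with a charge of -0.19 e at the transition state. For the chain end I find N1 with a charge of -0.13 e at the reactant end of the path and N1 with a charge of -0.07 e at the transition state.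

Now the cost. Unless something else is named, barriers are counted from the reactant at its lowest located minimum and given in electronic energy with zero-point energy, in the gas phase, at M06-2X/def2-TZVP//B3LYP-D3(BJ)/def2-SVP. The climb comes out as a 22.6 kcal/mol barrier in electronic energy with zero-point energy above the reactant at its lowest located minimum at M06-2X/def2-TZVP//B3LYP-D3(BJ)/def2-SVP in the gas phase. Where does the step end? The closed ring stands at a reaction energy of -3.4 kcal/mol in electronic energy with zero-point energy between the reactant and the product, each at its lowest located minimum at M06-2X/def2-TZVP//B3LYP-D3(BJ)/def2-SVP in the gas phase.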